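`Cl[C:9](=[CH2:4])[CH:8]=[O:2].C[C:1](c1ccccc1)=[CH2:7]`

Let's begin with what sits on the reacting atoms. C9 carries a chlorine and stands between the methylene end C4 and C8, and C8 is double-bonded to O2. In the other molecule, C1 carries a methyl and a phenyl group and is double-bonded to the methylene end C7. Written out, our step is `Cl[C:9](=[CH2:4])[CH:8]=[O:2].C[C:1](c1ccccc1)=[CH2:7]>>C[C@@:1]1(c2ccccc2)[CH2:4][C:9](Cl)=[CH:8][O:2][CH2:7]1`.

As drawn, from left to right, this step is a hetero-Diels-Alder reaction of a heterodiene with an alkene.

Reading the drawing, we see that C4-C1 and O2-C7 are the two new bonds, so a ring of six atoms closes. C9-C8 rises to a double bond. C4-C9 drops to a single bond, C8-O2 drops to a single bond and C1-C7 drops to a single bond.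

Now imagine we have only this drawing. The forecaster reasoned that the chlorine and the carbonyl would make the heterodiene electron-poor. It reasoned that the phenyl and methyl groups would make the alkene a donor. The forecaster thought that the lost entropy would keep a barrier in place, and it reasoned that the chlorine and the donor should help. For the overall energy, the forecaster reasoned that two pi bonds would be traded for two sigma bonds, which should release energy. It expected a reduced release because conjugation in the reactants would be lost and a quaternary centre would be created at C1.

Time to put energies on the board. Unless something else is named, barriers are counted from the separated molecules and given in electronic energy, in the gas phase, at ωB97M-V/def2-TZVP//B3LYP-D3(BJ)/def2-SVP.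

The calculation places the saddle point at a barrier of 26.1 kcal/mol at ωB97M-V/def2-TZVP//B3LYP-D3(BJ)/def2-SVP in the gas phase, in electronic energy, above the separated molecules.

The blind forecast of 22.0 kcal/mol for the barrier in electronic energy above the separated molecules at ωB97M-V/def2-TZVP//B3LYP-D3(BJ)/def2-SVP in the gas phase was 4.1 kcal/mol too low.

Let's keep the same structures and change the method. One set of structures, the saddle point and the minima on both sides as optimised at B3LYP-D3(BJ)/def2-SVP, gives a barrier in electronic energy above the separated molecules in the gas phase of 19.4 kcal/mol at B3LYP-D3(BJ)/def2-SVP, 22.1 kcal/mol at M06-2X/6-31G(d), 20.3 kcal/mol at PBE0-D3(BJ)/def2-TZVP and 26.1 kcal/mol at ωB97M-V/def2-TZVP.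

Along that row, from B3LYP-D3(BJ)/def2-SVP to M06-2X/6-31G(d)//B3LYP-D3(BJ)/def2-SVP the barrier, counted from the separated molecules, rises by 2.7 kcal/mol; both barriers are in electronic energy in the gas phase.

In the same way, from B3LYP-D3(BJ)/def2-SVP to PBE0-D3(BJ)/def2-TZVP//B3LYP-D3(BJ)/def2-SVP the barrier, counted from the separated molecules, moves by 0.9 kcal/mol: the two values count as about the same; both barriers are in electronic energy in the gas phase.

Where does the step lead? The path closes with a -18.5 kcal/mol reaction energy at B3LYP-D3(BJ)/def2-SVP in the gas phase, in electronic energy, between the minima at the two ends of the path. We also have a -22.7 kcal/mol reaction energy at ωB97M-V/def2-TZVP//B3LYP-D3(BJ)/def2-SVP in the gas phase, in electronic energy, between the minima at the two ends of the path. The step carries a -29.4 kcal/mol reaction energy at ωB97M-V/def2-TZVP//B3LYP-D3(BJ)/def2-SVP in the gas phase, in electronic energy, between the separate, relaxed molecules of the two sides.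

The blind forecast of -22.0 kcal/mol for the reaction energy in electronic energy between the separate, relaxed molecules of the two sides at ωB97M-V/def2-TZVP//B3LYP-D3(BJ)/def2-SVP in the gas phase was 7.4 kcal/mol too high.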